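The question is what the barrier of the step `COC(=O)[C:1](S(C)(=O)=O)=[N+:2]=[N-:8].CO[C:3]#[CH:7]>>COC(=O)[C@:1]1(S(C)(=O)=O)[N:2]=[N:8][C:3](OC)=[CH:7]1` amounts to, and how high it is. Two bonds have to form, C1-C7 and N8-C3. No bond breaks as drawn, but C1-N2 drops to a single bond, and C7-C3 goes from a triple bond to a double bond. In the drawn product, C1, N2, N8, C3 and C7 make up a ring of five atoms; C1 carries the ester group and the methanesulfonyl group, and C3 carries the methoxy group. The step drawn here, read from left to right, is a 1,3-dipolar cycloaddition of a diazo compound to an alkyne.

How high is the saddle point between these two ends? How far does that figure move with the kind of energy, and how far with the level of theory on the same geometries? Where does the step lead?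

As a convention for all that comes, energies are given in electronic energy at ωB97M-V/def2-TZVP//B3LYP-D3(BJ)/def2-SVP in the gas phase, unless something else is named, and a barrier is counted from the separated molecules. On this footing the step has a barrier of 22.2 kcal/mol in electronic energy above the separated molecules at ωB97M-V/def2-TZVP//B3LYP-D3(BJ)/def2-SVP in the gas phase.

The bare electronic energy is the starting point for the other kinds. Zero-point energy is the vibrational energy that a molecule retains even in its lowest vibrational state. With that term included, the step has a barrier of 22.9 kcal/mol in electronic energy with zero-point energy above the separated molecules at ωB97M-V/def2-TZVP//B3LYP-D3(BJ)/def2-SVP in the gas phase. Seen from the geometry's own level, going from electronic energy to electronic energy with zero-point energy at B3LYP-D3(BJ)/def2-SVP in the gas phase moves the barrier, counted from the separated molecules, by 0.7 kcal/mol, which counts as about the same.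

Enthalpy is the next kind of energy, and the calculation places the step at a barrier of 22.5 kcal/mol in enthalpy above the separated molecules at ωB97M-V/def2-TZVP//B3LYP-D3(BJ)/def2-SVP in the gas phase. The matching shift is this: going from electronic energy to enthalpy at B3LYP-D3(BJ)/def2-SVP in the gas phase moves the barrier, counted from the separated molecules, by 0.3 kcal/mol, which counts as about the same.

For free energy in the harmonic treatment, the step has a barrier of 34.9 kcal/mol in free energy (harmonic, 1 atm) above the separated molecules at ωB97M-V/def2-TZVP//B3LYP-D3(BJ)/def2-SVP in the gas phase. On the geometry's own level, going from electronic energy to free energy (harmonic, 1 atm) at B3LYP-D3(BJ)/def2-SVP in the gas phase raises the barrier, counted from the separated molecules, by 12.7 kcal/mol.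

The low modes can be handled in another way, and the step then shows a barrier of 36.0 kcal/mol in free energy (low modes after Grimme, 1 atm) above the separated molecules at ωB97M-V/def2-TZVP//B3LYP-D3(BJ)/def2-SVP in the gas phase. The same treatment at the geometry's own level gives this: going from electronic energy to free energy (low modes after Grimme, 1 atm) at B3LYP-D3(BJ)/def2-SVP in the gas phase raises the barrier, counted from the separated molecules, by 13.8 kcal/mol.

The standard state is the next thing to vary. With the harmonic treatment kept, the step has a barrier of 33.0 kcal/mol in free energy (harmonic, 1 M) above the separated molecules at ωB97M-V/def2-TZVP//B3LYP-D3(BJ)/def2-SVP in the gas phase. At the geometry's own level, going from electronic energy to free energy (harmonic, 1 M) at B3LYP-D3(BJ)/def2-SVP in the gas phase raises the barrier, counted from the separated molecules, by 10.8 kcal/mol. With the low modes handled in the other way, the step shows a barrier of 34.1 kcal/mol in free energy (low modes after Grimme, 1 M) above the separated molecules at ωB97M-V/def2-TZVP//B3LYP-D3(BJ)/def2-SVP in the gas phase. Here, at the geometry's own level, going from electronic energy to free energy (low modes after Grimme, 1 M) at B3LYP-D3(BJ)/def2-SVP in the gas phase raises the barrier, counted from the separated molecules, by 11.9 kcal/mol.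

Side by side, the barrier in electronic energy above the separated molecules in the gas phase, always with the saddle point and the minima on both sides as optimised at B3LYP-D3(BJ)/def2-SVP, comes to 15.5 kcal/mol at B3LYP-D3(BJ)/def2-SVP, 24.3 kcal/mol at M06-2X/def2-TZVP, 19.7 kcal/mol at PBE0-D3(BJ)/def2-TZVP, 20.3 kcal/mol at ωB97X-D/def2-SVP and 22.2 kcal/mol at ωB97M-V/def2-TZVP.

How far does each level stand from the one that produced the geometries? Set against B3LYP-D3(BJ)/def2-SVP, M06-2X/def2-TZVP//B3LYP-D3(BJ)/def2-SVP raises the barrier, counted from the separated molecules, by 8.8 kcal/mol, both in electronic energy in the gas phase. In the same comparison, set against B3LYP-D3(BJ)/def2-SVP, PBE0-D3(BJ)/def2-TZVP//B3LYP-D3(BJ)/def2-SVP raises the barrier, counted from the separated molecules, by 4.2 kcal/mol, both in electronic energy in the gas phase. Last, set against B3LYP-D3(BJ)/def2-SVP, ωB97X-D/def2-SVP//B3LYP-D3(BJ)/def2-SVP raises the barrier, counted from the separated molecules, by 4.8 kcal/mol, both in electronic energy in the gas phase.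

The step ends in the five-membered ring. The step has a reaction energy of -48.2 kcal/mol in electronic energy between the minima at the two ends of the path at ωB97M-V/def2-TZVP//B3LYP-D3(BJ)/def2-SVP in the gas phase. The geometry's own level shows a reaction energy of -47.4 kcal/mol in electronic energy between the minima at the two ends of the path at B3LYP-D3(BJ)/def2-SVP in the gas phase.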